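`C[C:2]1=[CH:8][CH2:7][C@@H:5]1C`

One methyl group sits on C2, a ring carbon of the double bond, and a second sits on C5, the saturated ring carbon joined to C2. Of the other two ring atoms, C8 bears one hydrogen and C7, a methylene, bears two. The drawn reactant, `C[C:2]1=[CH:8][CH2:7][C@@H:5]1C`, is a cyclobutene with a ring of four carbons. The product, `[CH2:7]=[CH:8]/[C:2](C)=[CH:5]/C`, is an open-chain conjugated diene. In it, C2 and C5 are the carbons of the internal double bond, each still carrying its methyl group, and C7 is the terminal methylene of the vinyl group. The labelled reaction `C[C:2]1=[CH:8][CH2:7][C@@H:5]1C>>C/[C:2]([CH:8]=[CH2:7])=[CH:5]\C` sets out the change in one step. The ring bond C7-C5 breaks, C7-C8 rises to a double bond, C2-C5 rises to a double bond, and C8-C2 drops to a single bond. The discussion here concerns this single step and its one path.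

From these structures one would expect a thermal electrocyclic ring opening. With one bond breaking and no new sigma bond forming, the process should be concerted. The path should then run in a single smooth stage, with one transition state between ring and diene. The forecaster argued that the ring must open by conrotation. The forecaster reasoned, mistakenly, that the methyl on C5 would pay an energetic penalty as it turned during that rotation; such a penalty belongs to an inward turn, and this methyl turns outward to give the drawn E diene. On that premise, the barrier should be that of the unsubstituted parent ring plus this penalty. The forecaster pictured bonding reorganised about equally between reactant and product at the transition state. It judged that position central.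

To follow the path, the conventions come first: what follows is electronic energy at B3LYP-D3(BJ)/def2-SVP in the gas phase wherever nothing else is named, with each barrier counted from the minimum at the reactant end of the path. For the bonds, the bond orders are of Wiberg's kind, in the IAO basis. Where along the path does the saddle point stand? The transition state lies at 40% of the stretch of the path in which the bonds change. The bond to look at there is C7-C5, the one ring bond that is lost. At that point, 40% into the stretch of the path in which the bonds change, the electronic energy at B3LYP-D3(BJ)/def2-SVP in the gas phase stands at 34.8 kcal/mol above the minimum at the reactant end of the path; C7-C5 is 2.16 Å long (bond order 0.60). The calculation assigns the ring opening a barrier in electronic energy above the minimum at the reactant end of the path at B3LYP-D3(BJ)/def2-SVP in the gas phase that comes to 34.8 kcal/mol. Beside it stands a barrier in electronic energy above the minimum at the reactant end of the path at ωB97M-V/def2-TZVP//B3LYP-D3(BJ)/def2-SVP in the gas phase that comes to 37.1 kcal/mol. Concerning the height of the climb, the blind forecast of 37.0 kcal/mol for the barrier in electronic energy above the minimum at the reactant end of the path at B3LYP-D3(BJ)/def2-SVP in the gas phase was 2.2 kcal/mol too high. The blind forecast that the transition state would be central holds: judged by how far the bond changes have come, the transition state is central.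

Past the saddle point, the eye stays on the same ring bond. C7-C5 is half changed at 45% of the stretch of the path in which the bonds change. Toward the product end, 76% into the stretch of the path in which the bonds change, the electronic energy at B3LYP-D3(BJ)/def2-SVP in the gas phase stands at 21.3 kcal/mol above the minimum at the reactant end of the path; C7-C5 is 2.46 Å long (bond order 0.20). The remaining question concerns the whole profile from ring to diene. For the profile as a whole, the blind forecast that the path would run in one stage holds: the path runs in one stage.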